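`COC(OC)[C@@:2]1([C:1](C)=O)[CH:8]=[CH:6][CH:9]=[CH:4]1`

Two bonds are at stake here, C1-C8 and C1-C2, and you can read both off the reaction as drawn: `COC(OC)[C@@:2]1([C:1](C)=O)[CH:8]=[CH:6][CH:9]=[CH:4]1>>COC(OC)[C:2]1=[CH:4][CH:9]=[CH:6][C@H:8]1[C:1](C)=O`. The step drawn here, read from left to right, is a [1,5]-sigmatropic shift of an acyl group around a cyclopentadiene ring.

What is the reactant? It is a cyclopentadiene ring of five carbon atoms, C2, C8, C6, C9 and C4, with one double bond between C8 and C6 and another between C9 and C4. C8, C6, C9 and C4 each carry one hydrogen. C2 carries none, and it is the ring atom with two substituents: an acetyl group and a dimethoxymethyl group. The acetyl group is attached through its carbonyl carbon, C1, which also bears a methyl group and the carbonyl oxygen. The two methoxy groups sit on the carbon bonded to C2, and that carbon has a hydrogen of its own. Which atoms flank C2 in the ring? C8 on one side and C4 on the other.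

Now, what has to happen to the bonds? C1-C8 forms and C1-C2 breaks, in the same step. You can follow this by keeping your eye on C1: it leaves C2 and ends up on C8, its neighbour in the ring. And what about the double bonds? In the ring, C2-C4 rises to a double bond and C6-C9 rises to a double bond, while C8-C6 drops to a single bond and C9-C4 drops to a single bond.

What do you hold at the end? Again a cyclopentadiene ring of five carbon atoms, now with its double bonds between C2 and C4 and between C9 and C6. C8 now carries its original hydrogen and the acetyl group, and no hydrogen has moved anywhere in the step. C2 has kept the dimethoxymethyl group, which now stands on a carbon of a double bond, right next to C8. The acetyl group arrives intact, with its methyl group and its carbonyl oxygen still on C1.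

Counted from the minimum at the reactant end of the path, the energies are electronic, at B3LYP-D3(BJ)/def2-SVP in the gas phase; how far a bond has come is measured by the share made of its change in Wiberg bond order from end to end of the path. This step's barrier is 22.8 kcal/mol and its reaction energy -5.1 kcal/mol. At the saddle point C1-C8 measures 2.01 Å (bond order 0.35) and C1-C2 measures 1.98 Å (bond order 0.38). 48%: so far, on the mean, the two forming and breaking bonds have come at the saddle point; over 97 steps of the class, computed alike, the median is 50%, and the middle eight tenths run from 48% to 52%: this step lies at the lower edge of that span, within a point of its end. Up to a reaction energy of -1.7 kcal/mol, their median, these steps make up the half with the lower reaction energies, with saddle points at a median of 49%; the other half at 50%: within a point of each other: in this class the two halves do not part; this step is of the half with the lower reaction energies. The 116 classes computed alike, cut in three by their median reaction energies: in the most downhill third (-107.7 kcal/mol to -31.9 kcal/mol) the classes' saddle points lie at a median of 27%, in the middle third at 40%, in the third at the uphill end (-6.0 kcal/mol to +37.8 kcal/mol) at 51%; this step's class, at -1.7 kcal/mol, is of the last third; for related steps textbooks know this direction, the more downhill the earlier the saddle point, as the Hammond postulate. Within 2 points of the median of this step's class: there lie eight of ten or more of its steps, and so much a next step of the class has to allow for.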